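The methoxy member is drawn as `N#CC[N:8]=[N+:9]=[N-:2].CO/[CH:6]=[CH:4]\C>>CO[C@H:6]1[N:2]=[N:9][N:8](CC#N)[C@H:4]1C`, and the cyano member as `N#CC[N:8]=[N+:9]=[N-:2].C/[CH:4]=[CH:6]\C#N>>C[C@@H:4]1[N:8](CC#N)[N:9]=[N:2][C@@H:6]1C#N`. Taken from left to right as drawn, the one reaction is a 1,3-dipolar cycloaddition of an azide to an alkene and so is the other. One group separates the two structures: the methoxy member has a methoxy group on C6 where the cyano member has a cyano group. The left-hand side of each reaction holds two molecules, the same azide in both members and an alkene. In the azide, N8 carries a cyanomethyl group and is bonded to the central nitrogen N9, which is bonded to the terminal nitrogen N2; N9 bears a formal positive charge and N2 a formal negative charge. In the alkene, C4 carries a methyl group and is joined to C6 by a double bond. The right-hand side of each reaction holds one molecule, a five-membered ring of N8, N9, N2, C6 and C4 with no formal charges. Two bonds form, N8-C4 and N2-C6. C4-C6 drops to a single bond, and N8-N9 drops to a single bond. The varied group stands directly on C6 on both sides, the methoxy group bonded through its oxygen and the cyano group through its carbon: C6 is an alkene carbon on the left-hand side and a ring carbon on the right-hand side. The structures of reactants and products were optimised once, at B3LYP-D3(BJ)/def2-SVP, and both levels use them; a reaction energy is, for both members, the difference between the separate, relaxed molecules of the two sides, left-hand side subtracted from right-hand side; two reaction energies within 1.0 kcal/mol of each other are too close to call; otherwise the more negative one is named as the lower; the reaction energies compared are electronic ones, for the gas phase. The reaction energies at M06-2X/def2-TZVP are -31.5 kcal/mol (the methoxy member) and -23.3 kcal/mol (the cyano member); the two differ by 8.2 kcal/mol, with the methoxy member the lower. Taken at ωB97M-V/def2-TZVP, the reaction energy is -34.8 kcal/mol in the methoxy member's case and -26.8 kcal/mol in the cyano member's: the methoxy member is lower in reaction energy by 8.0 kcal/mol. On paper, the cyano member's reaction forwards and the methoxy member's backwards add up to an exchange, whose energy is the cyano member's reaction energy less the methoxy member's. On going from M06-2X/def2-TZVP to ωB97M-V/def2-TZVP the reaction energy of the methoxy member shifts by -3.3 kcal/mol, the one of the cyano member by -3.5 kcal/mol; the difference was +8.2 kcal/mol and becomes +8.0 kcal/mol: a change of 0.2 kcal/mol. The count for this class covers 490 pairs built from 505 reactions: one reaction energy shifts by 3.4 kcal/mol and a pair's difference by 0.2 kcal/mol (median sizes); in eight pairs out of ten the difference changes by 0.4 kcal/mol at most; 333 pairs can be ranked at M06-2X/def2-TZVP, and at ωB97M-V/def2-TZVP the ranking is unchanged in 317, reversed in none and lost, as too close, in 16; this pair was itself counted. Given a further pair from this class, take the difference as it stands at M06-2X/def2-TZVP and use that value at ωB97M-V/def2-TZVP: eight pairs out of ten stay within 0.4 kcal/mol; the lower member stays the lower in 317 of 333 pairs that can be ranked; single reaction energies are shifted at least twice as much, 3.4 kcal/mol against 0.2 kcal/mol in the median; the counts compare one setting with the other and give no verdict on either level. This pair's own difference changes by 0.2 kcal/mol between the two settings, within the rule's 0.4 kcal/mol; and the methoxy member keeps the lower reaction energy from M06-2X/def2-TZVP to ωB97M-V/def2-TZVP.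

How often such an estimate holds was counted on some computed cases of the class; for further cases it may hold less often.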